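`C=C[C:9]12O[N:6]1[C:8](C)=[CH:1]2`

Bonds made and broken: C9-N6 breaks, and that is the one bond lost as drawn. Nothing new forms. The remaining changes are a reshuffling of bond orders among C9-C1, C8-C1 and C8-N6.

The starting structure `C=C[C:9]12O[N:6]1[C:8](C)=[CH:1]2` is bicyclic. C9 carries the vinyl group and is bonded to the oxygen, to N6 and to C1. A three-membered ring is made of C9, the oxygen and N6. A four-membered ring is made of C9, N6, C8 and C1, with the methyl group on C8 and a double bond drawn between C8 and C1. C9-N6 is the bond the two rings share. Take it away and one five-membered ring remains, running through C9, the oxygen, N6, C8 and C1. That is the product `C=C[c:9]1o[n:6][c:8](C)[cH:1]1`, an isoxazole with the vinyl group still on C9 and the methyl group still on C8.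

The saddle point and the minima on both sides were optimised at B3LYP-D3(BJ)/def2-SVP. Every other level is a single point on those geometries.

Questions for myself. How high is the barrier for cutting the shared bond? By how much does that number differ when the same stationary points are evaluated at the other two levels? What does each level say about the energy released?

Convention before any energy: what follows is electronic energy at B3LYP-D3(BJ)/def2-SVP in the gas phase wherever nothing else is named, with each barrier counted from the minimum at the reactant end of the path.

Shifts come before the absolute values. For the barrier, set against B3LYP-D3(BJ)/def2-SVP, M06-2X/def2-TZVP//B3LYP-D3(BJ)/def2-SVP raises the barrier, counted from the minimum at the reactant end of the path, by 3.7 kcal/mol, both in electronic energy in the gas phase. Going on to the third level, set against B3LYP-D3(BJ)/def2-SVP, ωB97M-V/def2-TZVP//B3LYP-D3(BJ)/def2-SVP raises the barrier, counted from the minimum at the reactant end of the path, by 2.3 kcal/mol, both in electronic energy in the gas phase.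

Now the barriers themselves, same order of levels. The geometry's own level yields a barrier of 20.4 kcal/mol in electronic energy above the minimum at the reactant end of the path at B3LYP-D3(BJ)/def2-SVP in the gas phase. The next single point comes out as a barrier of 24.1 kcal/mol in electronic energy above the minimum at the reactant end of the path at M06-2X/def2-TZVP//B3LYP-D3(BJ)/def2-SVP in the gas phase. The third entry is a barrier of 22.7 kcal/mol in electronic energy above the minimum at the reactant end of the path at ωB97M-V/def2-TZVP//B3LYP-D3(BJ)/def2-SVP in the gas phase.

Reaction energies, kept apart from the barriers. For the ring opening to the isoxazole the calculation finds a reaction energy of -75.2 kcal/mol in electronic energy between the minima at the two ends of the path at B3LYP-D3(BJ)/def2-SVP in the gas phase. The second level has a reaction energy of -69.5 kcal/mol in electronic energy between the minima at the two ends of the path at M06-2X/def2-TZVP//B3LYP-D3(BJ)/def2-SVP in the gas phase. The third level has a reaction energy of -69.0 kcal/mol in electronic energy between the minima at the two ends of the path at ωB97M-V/def2-TZVP//B3LYP-D3(BJ)/def2-SVP in the gas phase.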